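Look at what sits on the reacting atoms before you think about anything else. Here is the first molecule, `Fc1ccc([C:6]#[N+:9][CH2-:7])cc1`: the fluorophenyl group sits on C6, C6 is bound to N9, and N9 is bound to C7, a methylene end that carries the formal negative charge, while N9 carries the formal positive one. Here is the second, `COB(OC)[C:4]#[CH:5]`: the dimethoxyboryl group sits on C4, the triple bond runs from C4 to C5, and C5 bears only a hydrogen. So each molecule has one reacting carbon with a substituent and one without.

What can these two do? Two pairings are open. In the one, `Fc1ccc([C:6]#[N+:9][CH2-:7])cc1.COB(OC)[C:4]#[CH:5]>>COB(OC)[C:4]1=[CH:5][C:6](c2ccc(F)cc2)=[N:9][CH2:7]1`, C6-C5 forms and C7-C4 forms, giving `COB(OC)[C:4]1=[CH:5][C:6](c2ccc(F)cc2)=[N:9][CH2:7]1`: this is the substituted carbon at unsubstituted carbon path, with C5 between C6 and C4 in the ring. In the other, `Fc1ccc([C:6]#[N+:9][CH2-:7])cc1.COB(OC)[C:4]#[CH:5]>>COB(OC)[C:4]1=[CH:5][CH2:7][N:9]=[C:6]1c1ccc(F)cc1`, C6-C4 forms and C7-C5 forms, giving `COB(OC)[C:4]1=[CH:5][CH2:7][N:9]=[C:6]1c1ccc(F)cc1`: this is the substituted carbon at substituted carbon path, where C6 and C4 end up as neighbours. Either product has a ring of five atoms, four carbons and one nitrogen.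

Which pairing would you pick from the drawings alone? Here is one line of reasoning. The forecaster reasoned that the reaction would be governed by the occupied orbital of the first molecule and the empty orbital of the second. The forecaster thought, probably mistakenly, that this occupied orbital would be concentrated on C7: in a nitrile ylide like this one, the orbital spans both ends and is usually taken to be larger on C6. It argued that the empty orbital on boron would act like a carbonyl-type acceptor and put the larger coefficient on C5. It reasoned that C7 should therefore attack C5 and leave C6 to close onto C4. The forecaster assumed that the other pairing would keep the aryl and boryl groups apart. It judged that the electronic match should outweigh this. The forecaster expected that the substituted carbon at substituted carbon path would have the lower barrier, and it guessed a figure for the gap between the two.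

From here on we need energies: the level here is ωB97M-V/def2-TZVP//B3LYP-D3(BJ)/def2-SVP in the gas phase and the kind of energy electronic energy, save where another is named; a barrier is measured from the separated molecules. As for the order of the two barriers, the blind forecast that the substituted carbon at substituted carbon path would have the lower barrier holds: the barrier in electronic energy above the separated molecules at ωB97M-V/def2-TZVP//B3LYP-D3(BJ)/def2-SVP in the gas phase on the substituted carbon at substituted carbon path, 1.3 kcal/mol, is lower than that on the substituted carbon at unsubstituted carbon path, 3.4 kcal/mol. The blind forecast of 2.0 kcal/mol for the gap by which the substituted carbon at substituted carbon path would lie below the other, both barriers taken in electronic energy above the separated molecules at ωB97M-V/def2-TZVP//B3LYP-D3(BJ)/def2-SVP in the gas phase, came out 0.1 kcal/mol too small, which counts as a hit.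

Now walk along each path to its transition state. How far have the new bonds come there? Bond orders are Wiberg bond orders in the IAO basis, at B3LYP-D3(BJ)/def2-SVP. Take the path that joins C6 to C5: C6-C5 has made 21% of its change in bond order at the transition state of the substituted carbon at unsubstituted carbon path, and C7-C4 has made 12% of its change in bond order. Now the path that joins C6 to C4: C6-C4 has made 12% of its change in bond order at the transition state of the substituted carbon at substituted carbon path, and C7-C5 has made 26% of its change in bond order.

So where do the two paths stand against each other? The substituted carbon at substituted carbon path is favoured over the substituted carbon at unsubstituted carbon path, of the paths computed, and the barrier in electronic energy above the separated molecules at ωB97M-V/def2-TZVP//B3LYP-D3(BJ)/def2-SVP in the gas phase of the substituted carbon at unsubstituted carbon path lies 2.1 kcal/mol above that of the substituted carbon at substituted carbon path.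

What sets the two transition states apart? Start with their place along the path: the transition state is early in both paths. Next, look at the two forming bonds as a pair: the mean share of their change in bond order that the two forming bonds have made at the transition state of the substituted carbon at substituted carbon path, 19%, and that at the transition state of the substituted carbon at unsubstituted carbon path, 17%, are about the same. How evenly do they share the work? Synchronicity speaks to that, and the synchronicity at the transition state of the substituted carbon at substituted carbon path, 0.63, is smaller than that at the transition state of the substituted carbon at unsubstituted carbon path, 0.72.

And the products? The reaction energy in electronic energy between the separate, relaxed molecules of the two sides at ωB97M-V/def2-TZVP//B3LYP-D3(BJ)/def2-SVP in the gas phase on the substituted carbon at substituted carbon path, -91.0 kcal/mol, and that on the substituted carbon at unsubstituted carbon path, -91.5 kcal/mol, are about the same. What of the barriers from the method that built the geometries? The barrier in electronic energy above the separated molecules at B3LYP-D3(BJ)/def2-SVP in the gas phase on the substituted carbon at substituted carbon path, -3.0 kcal/mol, is lower than that on the substituted carbon at unsubstituted carbon path, -0.4 kcal/mol.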